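`O=[C:6]1[CH2:2][C@:7](c2ccoc2)(C(F)(F)F)[O:1]1`

Notes to self on the furan-bearing four-membered ring. Reacting atoms, and what sits on them. C7 has no hydrogen: it carries a trifluoromethyl group, a furan ring attached through a carbon that is one atom removed from the furan oxygen, the ring oxygen O1 and the methylene carbon C2. C2 has two hydrogens and is also bonded to C6, the carbonyl carbon. C6 carries its carbonyl oxygen and is bonded to O1, and O1 is bonded to C7. The ring as drawn has four atoms, one of them oxygen.

The step as drawn: `O=[C:6]1[CH2:2][C@:7](c2ccoc2)(C(F)(F)F)[O:1]1>>O=[C:6]=[O:1].FC(F)(F)[C:7](c1ccoc1)=[CH2:2]`. The step drawn here, read from left to right, is a loss of carbon dioxide from a beta-lactone ([2+2] cycloreversion to an alkene).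

Reading the two sides against each other: two ring bonds break, C2-C6 and C7-O1, and they are opposite edges of the ring. The other two edges stay and gain. C2-C7 rises to a double bond, and O1-C6 rises to a double bond. On the left O1 is bonded to two carbons, C6 and C7; on the right it sits on C6 alone, and C6 has only its two oxygens as neighbours. C7 goes from four neighbours to three. C2 keeps its two hydrogens and becomes the methylene end of the new alkene. The furan ring and the trifluoromethyl group carry no labels and stay on C7 on both sides.

Bookkeeping for bonds: by bond order is meant the Wiberg bond order in the IAO basis, by charge the IAO charge.

Three things stay open. Where on the path does the transition state lie? How high is it? And do C7-O1 and C2-C6 change together or one after the other?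

Bookkeeping for energies: the level is B3LYP-D3(BJ)/def2-SVP in the gas phase and the energies are given in electronic energy, unless something else is named; a barrier is counted from the minimum at the reactant end of the path.

Now along the path. The two ring bonds to watch are C7-O1 and C2-C6. 2% into the stretch of the path in which the bonds change, the electronic energy at B3LYP-D3(BJ)/def2-SVP in the gas phase stands at 6.8 kcal/mol above the minimum at the reactant end of the path; C2-C6 is 1.52 Å long (bond order 0.94), C7-O1 is 1.61 Å long (0.81).

Then the same two bonds again, C7-O1 at the carbon bearing the furan ring and C2-C6 at the carbonyl carbon. 49% into that stretch the energy stands at 30.6 kcal/mol; C2-C6 is 1.62 Å long (bond order 0.80), C7-O1 is 2.16 Å long (0.32).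

At 49% of that stretch the path is not yet at its end: the energy there lies 48.0 kcal/mol above the minimum at the product end of the path. For the step as a whole the calculation gives a reaction energy of -17.4 kcal/mol in electronic energy between the minima at the two ends of the path at B3LYP-D3(BJ)/def2-SVP in the gas phase.

Where along the path is the top of the climb? The transition state lies at 59% of the stretch of the path in which the bonds change. Judged by how far the bond changes have come, the transition state is central. And the two ring bonds at that top? At the transition state, C2-C6 is less advanced than C7-O1.

How high is it? The step has a 32.9 kcal/mol barrier in electronic energy above the minimum at the reactant end of the path at B3LYP-D3(BJ)/def2-SVP in the gas phase. Beside it stands a 40.7 kcal/mol barrier in electronic energy above the minimum at the reactant end of the path at ωB97M-V/def2-TZVP//B3LYP-D3(BJ)/def2-SVP in the gas phase.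

As for the sequence, along the path C7-O1 changes before C2-C6. On the scale of the path, C7-O1 reaches half of its change at 39% of the stretch of the path in which the bonds change, and C2-C6 reaches half of its change at 66% of that stretch. The path runs in one stage.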